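Set before `[SH-:9].C[N+:5](C)(C)[CH2:3]c1ccc(F)cc1>>Fc1ccc([CH2:3][SH:9])cc1.C[N:5](C)C`, the forecaster thought of the sulfur anion reaching the carbon from the back. As drawn, from left to right, this step is a bimolecular nucleophilic substitution at an onium salt by an anion. Partner A is `[SH-:9]`, which bears S9, and partner B is `C[N+:5](C)(C)[CH2:3]c1ccc(F)cc1`, which bears C3 and N5. As drawn, partner A carries a negative formal charge on S9, and partner B carries a positive formal charge on N5. Partner B holds a six-membered ring that bears one fluorine atom. C3 joins that ring to N5, and N5 bears three methyl groups. The bond S9-C3 forms and the bond C3-N5 breaks, which leaves a neutral amine on one side and a thiol on the other.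

The forecaster pictured an ion pair in the polar continuum, with the sulfur anion near the cationic centre at the reactant end. It reasoned that a neutral amine departing from a positively charged nitrogen would be a good leaving group. It argued that charge would be neutralised in that departure and that none would be created. The forecaster expected the benzylic position to stabilise the transition state through the ring, and it judged the effect of the fluorine to be small. The forecaster assumed that the continuum would stabilise the ions of the reactant complex more than the delocalised transition state. That should raise the barrier somewhat. The forecaster concluded with a single figure for that barrier.

A soft, polarizable sulfur anion should reach the carbon at long range, so the forecaster expected a long forming distance. The carbon-nitrogen bond was thought to be moderately elongated and short of severed. The forecaster judged that a good leaving group and a soft nucleophile would keep bond formation and bond breaking in balance. It concluded that the transition state would be central.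

What kind of point stands between the two ends of the path? The calculation locates a saddle point with a single imaginary frequency of 394i cm-1, and along the path the bonds change in one stage. How are the reacting atoms arranged there? The optimised geometry has an angle S9-C3-N5 of 163° at the transition state.

The bond to the amine nitrogen comes next, with a C3-N5 distance of 1.53 Å at the reactant end of the path and a C3-N5 distance of 2.19 Å at the transition state. The forecast of 2.10 Å for C3-N5 came out 0.09 Å too short, which counts as a hit. On the sulfur side, the optimised structure has an S9-C3 distance of 2.56 Å. The forecast of 2.50 Å for S9-C3 came out 0.06 Å too short, which counts as a hit. The same bond closes the path with an S9-C3 distance of 1.85 Å at the product end of the path. Within the imaginary mode itself, of the stretching of the two forming and breaking bonds in the imaginary mode, S9-C3 makes up 47%, and of the stretching of the two forming and breaking bonds in the imaginary mode, C3-N5 makes up 53%.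

The look of the saddle point is the next question. By bond order is meant the Wiberg bond order in the IAO basis, at B3LYP-D3(BJ)/ma-def2-SVP (with p functions on hydrogen). The structure carries S9-C3 with a bond order of 0.40 at the transition state and C3-N5 with a bond order of 0.33. Set against the two ends of the path, S9-C3 stands at 41% of its change in bond order, and C3-N5 stands at 64% of its change in bond order. By this measure bond breaking runs ahead of bond formation, whereas the forecaster had expected the two to stay in balance. The two forming and breaking bonds have made 52% of their change in bond order on average. The blind forecast that the transition state would be central holds: the saddle point is central.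

The orbitals and energies of the partners remain to be read. Unless the sentence names something else, read every energy as electronic energy at ωB97M-V/def2-TZVP on geometries from B3LYP-D3(BJ)/ma-def2-SVP (with p functions on hydrogen) in a conductor-like polarizable continuum model of acetonitrile and every barrier as measured from the complex of the two partners; the geometries were optimised in that medium too. What do the frontier orbitals of the two partners offer? For partner A the computed levels are the HOMO of partner A at -5.4 eV at B3LYP-D3(BJ)/ma-def2-SVP (with p functions on hydrogen) and the LUMO of partner A at 0.6 eV at B3LYP-D3(BJ)/ma-def2-SVP (with p functions on hydrogen). For partner B they are the HOMO of partner B at -7.4 eV at B3LYP-D3(BJ)/ma-def2-SVP (with p functions on hydrogen) and the LUMO of partner B at -1.1 eV at B3LYP-D3(BJ)/ma-def2-SVP (with p functions on hydrogen). The gap from the HOMO of partner A to the LUMO of partner B at B3LYP-D3(BJ)/ma-def2-SVP (with p functions on hydrogen), 4.3 eV, is smaller than the gap from the HOMO of partner B to the LUMO of partner A at B3LYP-D3(BJ)/ma-def2-SVP (with p functions on hydrogen), 7.9 eV.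

What does it cost each partner to take up its shape at the saddle point? The electronic distortion energy of partner A at B3LYP-D3(BJ)/ma-def2-SVP (with p functions on hydrogen) in a conductor-like polarizable continuum model of acetonitrile, 0.0 kcal/mol, is smaller than that of partner B, 29.7 kcal/mol. So distorted, the two partners meet with an electronic interaction energy of -11.1 kcal/mol between the two distorted partners at the transition state at B3LYP-D3(BJ)/ma-def2-SVP (with p functions on hydrogen) in a conductor-like polarizable continuum model of acetonitrile. The step as a whole comes with a reaction energy of -3.5 kcal/mol at ωB97M-V/def2-TZVP//B3LYP-D3(BJ)/ma-def2-SVP (with p functions on hydrogen) in a conductor-like polarizable continuum model of acetonitrile, in electronic energy, between the minima at the two ends of the path.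

The height of the saddle point is the remaining question. Keeping the structures of the saddle point and of the minima on both sides as B3LYP-D3(BJ)/ma-def2-SVP (with p functions on hydrogen) gave them, the barrier in electronic energy above the complex of the two partners in a conductor-like polarizable continuum model of acetonitrile is 22.5 kcal/mol at B3LYP-D3(BJ)/ma-def2-SVP (with p functions on hydrogen), 28.8 kcal/mol at M06-2X/def2-TZVP, 23.6 kcal/mol at PBE0-D3(BJ)/def2-TZVP, 29.0 kcal/mol at ωB97X-D/def2-TZVP and 28.2 kcal/mol at ωB97M-V/def2-TZVP. The blind forecast of 22.0 kcal/mol for the barrier in electronic energy above the complex of the two partners at ωB97M-V/def2-TZVP//B3LYP-D3(BJ)/ma-def2-SVP (with p functions on hydrogen) in a conductor-like polarizable continuum model of acetonitrile came out 6.2 kcal/mol too low.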